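At the reactant end of the path stands the left-hand side of this reaction: `C[SiH:3](C)[CH2:7]/[CH:5]=[CH:2]/c1ccc([N+](=O)[O-])cc1>>C[SiH:3](C)[C@@H:2](c1ccc([N+](=O)[O-])cc1)[CH:5]=[CH2:7]`. Si3 carries one hydrogen, two methyl groups and the methylene carbon C7. C7 is joined to C5, C5 is double-bonded to C2, and C2 bears a benzene ring with a nitro group in the para position. As drawn, from left to right, this step is a 1,3-silyl shift of an allylsilane. On the right-hand side Si3 is bonded to C2, which keeps the ring and its hydrogen, and C5 and C7 make up a terminal vinyl group. Si3 keeps its hydrogen and both methyl groups, and the ring with its nitro group is drawn alike on both sides. C2 now carries four different groups, so C2 is a stereocentre in the drawn product. Two of the drawn changes concern silicon: Si3-C2 forms and Si3-C7 breaks. The other two concern the carbon chain: C5-C2 drops to a single bond and C7-C5 rises to a double bond. So silicon passes from one end of the chain of C7, C5 and C2 to the other, and the double bond passes from the C2 end to the C7 end.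

Unless something else is named, an energy here is an electronic energy at B3LYP-D3(BJ)/def2-SVP in the gas phase, and a barrier is counted from the minimum at the reactant end of the path. Bond orders are Wiberg bond orders in the IAO basis. Along the path, the two bonds to watch are those at silicon, Si3-C2 and Si3-C7. For the atoms Si3, C2 and C7, at 25% of the stretch of the path in which the bonds change the electronic energy at B3LYP-D3(BJ)/def2-SVP in the gas phase is 34.9 kcal/mol above the minimum at the reactant end of the path, with Si3-C2 at 2.66 Å (bond order 0.05), Si3-C7 at 2.11 Å (0.57). Where does the transition state lie? The transition state comes at 56% of the stretch of the path in which the bonds change. Judged by how far the bond changes have come, the transition state is central. Si3-C2 and Si3-C7 are again the bonds to look at there: at 56% of the stretch of the path in which the bonds change the electronic energy at B3LYP-D3(BJ)/def2-SVP in the gas phase is 45.6 kcal/mol above the minimum at the reactant end of the path, with Si3-C2 at 2.40 Å (bond order 0.21), Si3-C7 at 2.52 Å (0.17). The step faces a barrier in electronic energy above the minimum at the reactant end of the path at B3LYP-D3(BJ)/def2-SVP in the gas phase that comes to 45.6 kcal/mol. Beside it stands a barrier in electronic energy above the minimum at the reactant end of the path at ωB97M-V/def2-TZVP//B3LYP-D3(BJ)/def2-SVP in the gas phase that comes to 46.3 kcal/mol.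

Do Si3-C7 and Si3-C2 change together or one after the other? Along the path Si3-C2 lags behind Si3-C7. Si3-C7 reaches half of its change at 34% of the stretch of the path in which the bonds change, and Si3-C2 reaches half of its change at 71% of that stretch. The path runs in one stage. The bond to look at next is Si3-C2, with Si3-C7 beside it: at 75% of the stretch of the path in which the bonds change the electronic energy at B3LYP-D3(BJ)/def2-SVP in the gas phase is 41.3 kcal/mol above the minimum at the reactant end of the path, with Si3-C2 at 2.19 Å (bond order 0.46), Si3-C7 at 2.72 Å (0.06). At 75% of that stretch the path is not yet at its end: the energy there lies 35.6 kcal/mol above the minimum at the product end of the path. The step comes with a 5.7 kcal/mol reaction energy in electronic energy between the minima at the two ends of the path at B3LYP-D3(BJ)/def2-SVP in the gas phase.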